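Student: How high is the barrier of this step, when one saddle point seems to carry several numbers?

Tutor: Look at what sits on the reacting atoms in `CC(=O)[N-:5]/[N+:6](C)=[N:9]/C.C[CH:3]=[CH2:8]>>CC(=O)[N:5]1[N:6](C)[N:9](C)[C@H:3](C)[CH2:8]1`. N5 carries the acetyl group and a formal negative charge, N6 carries a methyl group and a formal positive charge, and N9 carries a methyl group. On the alkene, C3 carries a methyl group and C8 is the bare methylene end. In the product N9-C3 and N5-C8 are new bonds, while N9-N6 and C3-C8 each drops to a single bond.

The step drawn here, read from left to right, is a 1,3-dipolar cycloaddition of an azimine to an alkene.

From these structures the forecaster reasoned that the acetyl group on N5 would spread the negative charge and steady the dipole, and that this should raise the barrier over that of an unsubstituted azimine. The forecaster expected propene to offer no strong electronic activation. For the reaction energy the forecaster reasoned that two new sigma bonds to carbon would replace two pi bonds and that the step should run clearly downhill. It expected the two adjacent nitrogen-nitrogen single bonds of the product to be weak and to repel through their lone pairs, so less energy should be released than when a carbon-rich ring is built.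

The level is ωB97M-V/def2-TZVP//B3LYP-D3(BJ)/def2-SVP in the gas phase and the energies are given in electronic energy, unless something else is named; a barrier is counted from the separated molecules. The saddle point of the calculation has the exo shape. Its height comes out as a 13.0 kcal/mol barrier in electronic energy above the separated molecules at ωB97M-V/def2-TZVP//B3LYP-D3(BJ)/def2-SVP in the gas phase. On the height of this climb, the blind forecast of 17.0 kcal/mol for the barrier in electronic energy above the separated molecules at ωB97M-V/def2-TZVP//B3LYP-D3(BJ)/def2-SVP in the gas phase lies 4.0 kcal/mol over the calculated value.

Now take the kinds of energy in turn, because each one gives the same saddle point a new number. The first stop is a 14.8 kcal/mol barrier in electronic energy with zero-point energy above the separated molecules at ωB97M-V/def2-TZVP//B3LYP-D3(BJ)/def2-SVP in the gas phase.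

The enthalpy of activation is the enthalpy of the saddle point minus that of the reactants, which means the electronic energy difference with zero-point energy, thermal energy and the pressure-volume term added. Next comes a 13.9 kcal/mol barrier in enthalpy above the separated molecules at ωB97M-V/def2-TZVP//B3LYP-D3(BJ)/def2-SVP in the gas phase. One kind further on, the saddle point stands at a 28.3 kcal/mol barrier in free energy (harmonic, 1 atm) above the separated molecules at ωB97M-V/def2-TZVP//B3LYP-D3(BJ)/def2-SVP in the gas phase.

The low modes can be handled separately. That treatment gives a 28.0 kcal/mol barrier in free energy (low modes after Grimme, 1 atm) above the separated molecules at ωB97M-V/def2-TZVP//B3LYP-D3(BJ)/def2-SVP in the gas phase. The last choice is the standard state. That change brings a 26.4 kcal/mol barrier in free energy (harmonic, 1 M) above the separated molecules at ωB97M-V/def2-TZVP//B3LYP-D3(BJ)/def2-SVP in the gas phase and a 26.1 kcal/mol barrier in free energy (low modes after Grimme, 1 M) above the separated molecules at ωB97M-V/def2-TZVP//B3LYP-D3(BJ)/def2-SVP in the gas phase.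

The remaining question is where the step leads. The path ends at a reaction energy of -35.3 kcal/mol in electronic energy between the minima at the two ends of the path at ωB97M-V/def2-TZVP//B3LYP-D3(BJ)/def2-SVP in the gas phase. The same two minima also carry a reaction energy of -31.5 kcal/mol in electronic energy between the minima at the two ends of the path at B3LYP-D3(BJ)/def2-SVP in the gas phase. A third figure for the step is a reaction energy of -47.0 kcal/mol in electronic energy between the separate, relaxed molecules of the two sides at ωB97M-V/def2-TZVP//B3LYP-D3(BJ)/def2-SVP in the gas phase. The blind forecast of -31.0 kcal/mol for the reaction energy in electronic energy between the separate, relaxed molecules of the two sides at ωB97M-V/def2-TZVP//B3LYP-D3(BJ)/def2-SVP in the gas phase lies 16.0 kcal/mol over the calculated value.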